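The bonds to make and break can all be read off the reaction as drawn: `CC(=O)[N-:2][N+:5](C)=[CH2:8].C[C:6]#[C:4]Br>>CC(=O)[N:2]1[N:5](C)[CH2:8][C:6](C)=[C:4]1Br`. Two bonds have to be made, C8-C6 and N2-C4, and nothing comes apart outright. C8-N5 drops to a single bond, and C6-C4 drops to a double bond.

Take the left-hand partner, `CC(=O)[N-:2][N+:5](C)=[CH2:8]`, atom by atom. N2 carries the acetyl group and a formal negative charge. N5 carries a methyl group and a formal positive charge, and it is double-bonded to C8, a methylene end. That gives a chain of three atoms, N2, N5 and C8, with an end at N2 and an end at C8 that can each take a new bond.

The other partner, `C[C:6]#[C:4]Br`, is a short alkyne. C6 carries a methyl group, C4 carries the bromine, and the triple bond runs between them. The two alkyne carbons are different, so the way round matters. In the reaction as drawn, C8 bonds to C6 and N2 bonds to C4. The bromine-bearing carbon ends up right next to the acetylated nitrogen.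

The product, `CC(=O)[N:2]1[N:5](C)[CH2:8][C:6](C)=[C:4]1Br`, is a five-membered ring of N2, N5, C8, C6 and C4. N2 keeps its acetyl group and N5 keeps its methyl group. C8 is now a ring methylene between N5 and C6. The ring's one double bond lies between C6 and C4, with the methyl group on C6 and the bromine on C4. Both formal charges are gone, and the bond between the two nitrogens is drawn single on both sides.

No structure was relaxed in a solvent: each number there rests on single points at the gas-phase geometries and is set against the gas phase; energies are electronic, at B3LYP-D3(BJ)/def2-SVP, the barrier counted from the complex of the two partners; 0.5 kcal/mol or less counts as about the same. The calculation gives this step a barrier of 16.8 kcal/mol in the gas phase. Acetonitrile lowers the barrier by 0.2 kcal/mol in the conductor-like model and lowers it by 1.1 kcal/mol in SMD: the first counts as about the same as in the gas phase. Toluene lowers the barrier by 0.1 kcal/mol in the conductor-like model and lowers it by 0.9 kcal/mol in SMD: the first counts as about the same as in the gas phase. Acetonitrile and toluene leave the barrier about where the other does, 0.1 kcal/mol apart, both in the conductor-like model. The charges are IAO charges. The labelled atoms are the two nitrogens N2 and N5, the methylene carbon C8 and the alkyne carbons C6 and C4; C8-C6 and N2-C4 form at them, C8-N5 drops to a single bond and C6-C4 drops to a double bond. At the transition state the labelled atoms bear 0.12 e less charge, signs aside, than at the reactant end of the path. In every 100 steps computed alike whose labelled atoms bear over 0.10 e less charge, signs aside, at the transition state, acetonitrile in the conductor-like model lowers the barrier in 31, raises it in 31 and leaves it about the same in 38: this step belongs to the 38 with about the same barrier; in SMD acetonitrile lowers this step's barrier.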